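`O=[S@:3](c1cccc(Cl)c1)[O:6][CH2:7][CH:9]=[CH2:5]`

Look at S3 first. It carries a doubly bonded oxygen, a meta-chlorophenyl ring and O6, and O6 leads on to the allyl chain: C7, then C9, then C5, with the double bond between C9 and C5. Here is the step as drawn: `O=[S@:3](c1cccc(Cl)c1)[O:6][CH2:7][CH:9]=[CH2:5]>>O=[S@@:3](c1cccc(Cl)c1)([CH2:5][CH:9]=[CH2:7])=[O:6]`.

As drawn, from left to right, this step is a [2,3] rearrangement of an allyl sulfinate to an allyl sulfone.

Which bonds change? C5-S3 forms and C7-O6 breaks. C5-C9 drops to a single bond, C9-C7 rises to a double bond and O6-S3 rises to a double bond. At the transition state, the reacting atoms form a ring of five atoms.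

What would you expect from the structures alone? The forecaster reasoned that the sulfur lone pair should attack C5 as O6 lets go of C7. It judged that this shift should go readily on heating. It thought that the meta chlorine should weaken the lone pair slightly and raise the barrier a little. The forecaster reasoned that the sulfone should be the more stable side, since a strong sulfur-oxygen double bond and a carbon-sulfur bond should replace a sulfur-oxygen single bond and a carbon-oxygen bond.

Before any figure, you need the convention: energies are given in electronic energy at ωB97M-V/def2-TZVP//B3LYP-D3(BJ)/def2-SVP in the gas phase, unless something else is named, and a barrier is counted from the reactant at its lowest located minimum.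

How high is the barrier? The calculation gives a 37.2 kcal/mol barrier in electronic energy above the reactant at its lowest located minimum at ωB97M-V/def2-TZVP//B3LYP-D3(BJ)/def2-SVP in the gas phase. The blind forecast of 27.0 kcal/mol for the barrier in electronic energy above the reactant at its lowest located minimum at ωB97M-V/def2-TZVP//B3LYP-D3(BJ)/def2-SVP in the gas phase came out 10.2 kcal/mol too low.

Now go through the kinds of energy. With zero-point energy you reach a 36.2 kcal/mol barrier in electronic energy with zero-point energy above the reactant at its lowest located minimum at ωB97M-V/def2-TZVP//B3LYP-D3(BJ)/def2-SVP in the gas phase. Enthalpy brings a 35.8 kcal/mol barrier in enthalpy above the reactant at its lowest located minimum at ωB97M-V/def2-TZVP//B3LYP-D3(BJ)/def2-SVP in the gas phase. The harmonic treatment of free energy brings a 36.7 kcal/mol barrier in free energy (harmonic, 1 atm) above the reactant at its lowest located minimum at ωB97M-V/def2-TZVP//B3LYP-D3(BJ)/def2-SVP in the gas phase.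

What are low modes after Grimme? Each vibration receives an entropy between that of a harmonic oscillator and that of a free rotor, closer to the rotor the softer the vibration, while zero-point energy and enthalpy stay harmonic. This treatment brings a 36.5 kcal/mol barrier in free energy (low modes after Grimme, 1 atm) above the reactant at its lowest located minimum at ωB97M-V/def2-TZVP//B3LYP-D3(BJ)/def2-SVP in the gas phase. Switch the standard state of the harmonic treatment and you find a 36.7 kcal/mol barrier in free energy (harmonic, 1 M) above the reactant at its lowest located minimum at ωB97M-V/def2-TZVP//B3LYP-D3(BJ)/def2-SVP in the gas phase. Do the same with the Grimme treatment and you find a 36.5 kcal/mol barrier in free energy (low modes after Grimme, 1 M) above the reactant at its lowest located minimum at ωB97M-V/def2-TZVP//B3LYP-D3(BJ)/def2-SVP in the gas phase.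

From where do you count? The minimum at the reactant end of the path is a starting point of its own, and from there you get a 34.8 kcal/mol barrier in electronic energy above the minimum at the reactant end of the path at ωB97M-V/def2-TZVP//B3LYP-D3(BJ)/def2-SVP in the gas phase.

Where does the step lead? The path shows a -12.1 kcal/mol reaction energy in electronic energy between the minima at the two ends of the path at ωB97M-V/def2-TZVP//B3LYP-D3(BJ)/def2-SVP in the gas phase. Its minima also show a 1.6 kcal/mol reaction energy in electronic energy between the minima at the two ends of the path at B3LYP-D3(BJ)/def2-SVP in the gas phase. The two sides have a -9.7 kcal/mol reaction energy in electronic energy between the separate, relaxed molecules of the two sides at ωB97M-V/def2-TZVP//B3LYP-D3(BJ)/def2-SVP in the gas phase. The blind forecast of -22.0 kcal/mol for the reaction energy in electronic energy between the separate, relaxed molecules of the two sides at ωB97M-V/def2-TZVP//B3LYP-D3(BJ)/def2-SVP in the gas phase came out 12.3 kcal/mol too low.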